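What happens to the bonds in `C[SiH2:8][CH2:3][C@H:7](CC#N)[F:2]>>C[SiH2:8][F:2].N#CC[CH:7]=[CH2:3]`, and how high is the climb?

Let us begin with what is drawn. Si8 carries a methyl group and two hydrogens, and it is bonded to the methylene carbon C3. C3 is joined to C7, and C7 carries F2, one hydrogen and a cyanomethyl group. On the right stand `C[SiH2:8][F:2]`, with F2 now on Si8, and `[CH2:3]=[CH:7]CC#N`, in which C3 and C7 share a double bond. The fluorine has to leave carbon and arrive at silicon. Si8-F2 forms, Si8-C3 and C7-F2 break, and C3-C7 rises to a double bond.

As drawn, from left to right, this step is a four-centre beta-elimination of a 2-substituted ethylsilane.

What could one say from the structures alone? The forecaster reasoned that fluoride would be a poor leaving group. It argued that the silicon-fluorine contact would have to develop before the carbon-fluorine bond stretched much. The forecaster pictured silicon accepting the fluorine and Si8-C3 loosening first. It concluded that C7-F2 would lag. The cyanomethyl group on C7 should keep that bond intact for longer still. The forecaster reasoned that the carbon-fluorine bond would be hard to break and that this would govern the barrier. It judged that the transition state would be central and that the path would run in a single stage through one saddle.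

For the path, here the level is B3LYP-D3(BJ)/def2-SVP in the gas phase, energies are told in electronic energy and a barrier is measured from the minimum at the reactant end of the path, save where something else is named. And for the bonds, the bond orders are of Wiberg's kind, in the IAO basis and the charges are IAO charges.

Follow F2 along the path, and watch Si8 and C3 as well. The point at 2% of the stretch of the path in which the bonds change has an electronic energy at B3LYP-D3(BJ)/def2-SVP in the gas phase of 10.6 kcal/mol above the minimum at the reactant end of the path, with 2.42 Å for Si8-F2 (bond order 0.06), 1.93 Å for Si8-C3 (0.85), 1.42 Å for C7-F2 (0.82).

Where does the transition state lie? The transition state is reached at 50% of the stretch of the path in which the bonds change. On its position, the blind forecast that the transition state would be central holds: judged by how far the bond changes have come at the transition state, 51% on average (under 40% early, over 60% late), the transition state is central; the per cent of the stretch says where it lies on the way, which is another measure.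

How high is that saddle? The calculation gives a barrier of 36.6 kcal/mol at ωB97M-V/def2-TZVP//B3LYP-D3(BJ)/def2-SVP in the gas phase, in electronic energy, above the minimum at the reactant end of the path. Beside it stands a barrier of 38.2 kcal/mol at B3LYP-D3(BJ)/def2-SVP in the gas phase, in electronic energy, above the minimum at the reactant end of the path. The blind forecast of 41.0 kcal/mol for the barrier in electronic energy above the minimum at the reactant end of the path at B3LYP-D3(BJ)/def2-SVP in the gas phase turned out 2.8 kcal/mol too high.

In what sequence do the bonds change? Si8-F2 is half changed at 48% of the stretch of the path in which the bonds change, Si8-C3 is half changed at 54% of that stretch, and C7-F2 is half changed at 47% of that stretch. The blind forecast that Si8-C3 would change before C7-F2 along the path has the numbers leaning against it: they put C7-F2 ahead, though not by enough on every measure for a firm call.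

How many stages does the path have? The forecast that the path would run in one stage holds: the path has a single stage.

Take Si8-F2, Si8-C3 and C7-F2 once more. The point at 98% of the stretch of the path in which the bonds change has an electronic energy at B3LYP-D3(BJ)/def2-SVP in the gas phase of 8.9 kcal/mol above the minimum at the reactant end of the path, with 1.67 Å for Si8-F2 (bond order 0.65), 2.70 Å for Si8-C3 (0.08), 2.33 Å for C7-F2 (0.02).

The point at 98% of that stretch is not the path's end: its energy stands 22.5 kcal/mol above the minimum at the product end of the path. The calculation arrives at a reaction energy of -13.6 kcal/mol at B3LYP-D3(BJ)/def2-SVP in the gas phase, in electronic energy, between the minima at the two ends of the path.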